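In `O=[N+]([O-])c1cccc([C:6]#[N+:9][N-:2][C:8](c2ccccc2)=[O:5])c1>>O=[N+]([O-])c1cccc(-[c:6]2[o:5][c:8](-c3ccccc3)[n:2][n:9]2)c1`, which bonds have to be made and broken, and between which labelled atoms?

As drawn, from left to right, this step is a ring closure of an N-acyl nitrile imine to a 1,3,4-oxadiazole.

The bond that has to be made is C6-O5, and no bond is broken outright. Three bonds keep their atoms and change order. C8-O5, the carbonyl double bond of the reactant, drops to a single bond. N2-C8, a single bond in the reactant, rises to a double bond. C6-N9, a triple bond in the reactant, drops to a double bond when the product ring is written with alternating bonds.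

The reactant holds an open chain of five atoms, in the order C6, N9, N2, C8, O5. C6 has two neighbours: N9 and a phenyl ring that carries a nitro group meta to C6. N9 bears a formal positive charge and N2 a formal negative charge. N2 is bonded to N9 and C8 and carries no hydrogen. C8 bears an unsubstituted phenyl ring as well as O5, and O5 is bonded to C8 alone. The chain ends are C6 and O5, so joining them closes a ring. No hydrogen moves, and the nitro group and both phenyl rings stand unchanged on the two sides of the arrow.

The product holds a new five-membered ring of two carbons, two nitrogens and one oxygen. In it O5 bears C6 and C8, while N2 and N9 carry no formal charge.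

Geometries from B3LYP-D3(BJ)/def2-SVP; on them electronic energies in the gas phase, barriers from the reactant at its lowest located minimum. This step's barrier is 7.4 kcal/mol at B3LYP/def2-SVP and 6.2 kcal/mol at B3LYP-D3(BJ)/def2-SVP: it moves by -1.2 kcal/mol. Its class, 44 steps computed alike, has a median of -1.2 kcal/mol for that change, with eight of ten from -1.3 kcal/mol to -0.9 kcal/mol: this step lies inside that span. The barrier at B3LYP/def2-SVP with the class's median added came within 0.3 kcal/mol of the barrier at B3LYP-D3(BJ)/def2-SVP in eight of ten or more of these steps: allow for as much on a next step of the class. Held against this step: the sum, 6.2 kcal/mol, lies 0.0 kcal/mol from the barrier at B3LYP-D3(BJ)/def2-SVP, 6.2 kcal/mol: inside the allowance.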